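`C[Si](C)(C)C[n:2]1[n:3][c:1](C)[o:5][c:4]1=O>>C[Si](C)(C)C[N-:2][N+:3]#[C:1]C.O=[C:4]=[O:5]`

`C[c:1]1[n:3][n:2](-c2ccc(C#N)cc2)[c:4](=O)[o:5]1>>C[C:1]#[N+:3][N-:2]c1ccc(C#N)cc1.O=[C:4]=[O:5]`

Read from left to right, both reactions drawn here are of one class: each is a loss of carbon dioxide from a 1,3,4-oxadiazol-2(3H)-one to a nitrile imine.

The (trimethylsilyl)methyl member and the 4-cyanophenyl member share one five-membered ring, built from two adjacent nitrogen atoms, two carbon atoms and one oxygen atom. Going round this ring, N2 is bonded to N3, N3 to C1, C1 to O5, O5 to C4, and C4 back to N2. C1 carries a methyl group, and C4 carries a carbonyl oxygen outside the ring. In each reaction, two bonds break, C1-O5 and N2-C4, and no new bond forms between atoms that were unconnected. The ring opens at these two places and falls into two molecules. C1-N3 rises to a triple bond, and C4-O5 rises to a double bond. One product is carbon dioxide, which holds C4, O5 and the carbonyl oxygen. The other is a nitrile imine, a chain running from C1 through N3 to N2, drawn with a positive formal charge on N3 and a negative formal charge on N2. The methyl group stays on C1. The one group that is changed stands directly on N2, an atom at one end of a breaking bond. In the (trimethylsilyl)methyl member, N2 bears a methylene carbon, which is bonded to a silicon atom with three methyl groups. In the 4-cyanophenyl member, N2 bears a benzene ring, with the cyano group on the ring carbon opposite the point of attachment.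

The barriers are given at B3LYP-D3(BJ)/def2-SVP, in the gas phase, all of them; gaps of 1.0 kcal/mol or less are left uncalled; each structure is optimised at B3LYP-D3(BJ)/def2-SVP, and the harmonic frequencies are computed on it at the same level; either member's barrier starts from the reactant at its lowest located minimum; a free energy here means 298.15 K and an ideal gas at 1 atm for every molecule.

In electronic energy the barrier is 55.0 kcal/mol for the (trimethylsilyl)methyl member and 53.2 kcal/mol for the 4-cyanophenyl member; between the two lies a gap of 1.8 kcal/mol, the 4-cyanophenyl member being the lower.

In free energy the calculation gives 50.6 kcal/mol for the (trimethylsilyl)methyl member and 47.7 kcal/mol for the 4-cyanophenyl member; the 4-cyanophenyl member's is the lower by 2.9 kcal/mol.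

The change from electronic energy to free energy moves the (trimethylsilyl)methyl member's barrier by -4.4 kcal/mol and the 4-cyanophenyl member's by -5.5 kcal/mol; taken as the 4-cyanophenyl member's barrier less the (trimethylsilyl)methyl member's, the gap is -1.8 kcal/mol in electronic energy and -2.9 kcal/mol in free energy, a move of 1.1 kcal/mol.

Among 86 counted pairs that 41 reactions of the class form, the median size of a barrier's move is 5.6 kcal/mol, that of a gap's move 0.5 kcal/mol; 1.2 kcal/mol or less is the move of eight gaps in ten; of the 29 pairs whose gap is called in electronic energy, the order in free energy is the same in 28, the reverse in none and too close to call in 1; this pair is among those counted.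

As for a further pair of this class, the gap in electronic energy stands for the gap in free energy, give or take 1.2 kcal/mol in eight cases of ten; the barriers themselves move at least twice as far: 5.6 kcal/mol in the median against 0.5 kcal/mol; the 1.2 kcal/mol comes from the spread of the gaps' moves and says nothing of the error of the harmonic treatment.

Worked on this pair: a move of 1.1 kcal/mol, within the allowance of 1.2 kcal/mol; the pair's order holds: the 4-cyanophenyl member has the lower barrier in electronic energy and in free energy.

How often such an estimate holds was counted on some computed cases of the class; for further cases it may hold less often.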